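How high is the barrier of the step `Br[C:8]([CH:1]=[CH2:3])=[CH2:4].FC(F)(F)c1ccc(C[CH:7]=[O:2])cc1>>FC(F)(F)c1ccc(C[C@@H:7]2[CH2:4][C:8](Br)=[CH:1][CH2:3][O:2]2)cc1`, and which numbers can that word stand for on one saddle point?

Bromine sits on C8, which is bonded to both C4 and C1. C4 and C3 are the two methylene ends of the diene `[CH2:3]=[CH:1][C:8](=[CH2:4])Br`. In the aldehyde `[O:2]=[CH:7]Cc1ccc(C(F)(F)F)cc1`, C7 carries O2 and a methylene group that links it to a benzene ring bearing the trifluoromethyl group. Two bonds form, C4-C7 and C3-O2, and they close a six-membered ring in the product. C7-O2, C4-C8 and C1-C3 each drop to a single bond, while C8-C1 rises to a double bond. As drawn, from left to right, this step is a hetero-Diels-Alder reaction of a diene with a heterodienophile.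

The forecaster reasoned that an unactivated aldehyde would be a poor partner for this diene. The forecaster pictured the carbonyl pi bond as strong and polar. Bromine on C8 should neither raise nor lower the reactivity of the diene strongly. The remote trifluoromethyl group should leave the carbonyl almost untouched. The forecaster reasoned that trading two pi bonds for two sigma bonds should release energy. The forecaster argued that losing the strong carbonyl pi bond should leave this oxygen case less downhill than an all-carbon one.

To put a number on the climb, here the level is ωB97M-V/def2-TZVP//B3LYP-D3(BJ)/def2-SVP in the gas phase, energies are told in electronic energy and a barrier is measured from the separated molecules, save where something else is named. This step's numbers are for its endo transition state. For this saddle point the calculation gives a 24.2 kcal/mol barrier at ωB97M-V/def2-TZVP//B3LYP-D3(BJ)/def2-SVP in the gas phase, in electronic energy, above the separated molecules. On the height of this climb, the blind forecast of 32.0 kcal/mol for the barrier in electronic energy above the separated molecules at ωB97M-V/def2-TZVP//B3LYP-D3(BJ)/def2-SVP in the gas phase turned out 7.8 kcal/mol too high.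

The same structures carry further numbers. On the geometries optimised at B3LYP-D3(BJ)/def2-SVP, the saddle point's and those of the minima on both sides, the barrier in electronic energy above the separated molecules in the gas phase comes to 17.1 kcal/mol at B3LYP-D3(BJ)/def2-SVP, 20.6 kcal/mol at M06-2X/6-31G(d), 24.6 kcal/mol at M06-2X/def2-TZVP, 19.1 kcal/mol at PBE0-D3(BJ)/def2-TZVP and 24.2 kcal/mol at ωB97M-V/def2-TZVP. The yardstick for the shifts is the level of the geometries themselves. Going from B3LYP-D3(BJ)/def2-SVP to M06-2X/6-31G(d)//B3LYP-D3(BJ)/def2-SVP, in electronic energy in the gas phase, raises the barrier, counted from the separated molecules, by 3.5 kcal/mol. Likewise, going from B3LYP-D3(BJ)/def2-SVP to M06-2X/def2-TZVP//B3LYP-D3(BJ)/def2-SVP, in electronic energy in the gas phase, raises the barrier, counted from the separated molecules, by 7.5 kcal/mol. Finally, going from B3LYP-D3(BJ)/def2-SVP to PBE0-D3(BJ)/def2-TZVP//B3LYP-D3(BJ)/def2-SVP, in electronic energy in the gas phase, raises the barrier, counted from the separated molecules, by 2.0 kcal/mol.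

What remains is where the step leads. The path ends with a reaction energy of -21.7 kcal/mol at ωB97M-V/def2-TZVP//B3LYP-D3(BJ)/def2-SVP in the gas phase, in electronic energy, between the minima at the two ends of the path. Its counterpart is a reaction energy of -19.7 kcal/mol at B3LYP-D3(BJ)/def2-SVP in the gas phase, in electronic energy, between the minima at the two ends of the path. The step also has a reaction energy of -29.1 kcal/mol at ωB97M-V/def2-TZVP//B3LYP-D3(BJ)/def2-SVP in the gas phase, in electronic energy, between the separate, relaxed molecules of the two sides. The blind forecast of -14.0 kcal/mol for the reaction energy in electronic energy between the separate, relaxed molecules of the two sides at ωB97M-V/def2-TZVP//B3LYP-D3(BJ)/def2-SVP in the gas phase turned out 15.1 kcal/mol too high.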